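`CO[C:3]1=[CH:9][C@H:1](c2ccccc2)[S:7](=O)(=O)[CH2:2]1`

Note to self: keep track of what "the barrier" means for this one saddle point. The reactant is a five-membered ring with one sulfur in it. S7 carries two oxygens and sits between C1 and C2. C1 bears the phenyl group and a hydrogen, and C2 is a methylene joined to C3. C3 bears the methoxy group and is double-bonded to C9, and C9 closes the ring at C1.

The step as drawn: `CO[C:3]1=[CH:9][C@H:1](c2ccccc2)[S:7](=O)(=O)[CH2:2]1>>CO[C:3](/[CH:9]=[CH:1]/c1ccccc1)=[CH2:2].O=[S:7]=O`. Both C1-S7 and C2-S7 break, and sulfur dioxide leaves with its two oxygens. In the carbon chain that stays behind, C1-C9 rises to a double bond, C9-C3 drops to a single bond and C3-C2 rises to a double bond. The step drawn here, read from left to right, is a cheletropic loss of sulfur dioxide from a 3-sulfolene to a diene.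

How high is the barrier? What becomes of that number when the kind of energy changes, when the level changes, and when a continuum solvent comes in? On which side of the reactant does the path end?

First the convention: energies are given in electronic energy at ωB97M-V/def2-TZVP//B3LYP-D3(BJ)/def2-SVP in the gas phase, unless something else is named, and a barrier is counted from the reactant at its lowest located minimum. On that footing the calculation arrives at a 29.9 kcal/mol barrier in electronic energy above the reactant at its lowest located minimum at ωB97M-V/def2-TZVP//B3LYP-D3(BJ)/def2-SVP in the gas phase.

Now the kinds of energy, one at a time. Zero-point energy comes first, and the saddle point stands at a 28.1 kcal/mol barrier in electronic energy with zero-point energy above the reactant at its lowest located minimum at ωB97M-V/def2-TZVP//B3LYP-D3(BJ)/def2-SVP in the gas phase. The enthalpy of activation is the difference in enthalpy between the transition state and the reactant, with zero-point and thermal energy included. For this step the enthalpy comes out as a 28.3 kcal/mol barrier in enthalpy above the reactant at its lowest located minimum at ωB97M-V/def2-TZVP//B3LYP-D3(BJ)/def2-SVP in the gas phase. Free energy is next, with a 27.4 kcal/mol barrier in free energy (harmonic, 1 atm) above the reactant at its lowest located minimum at ωB97M-V/def2-TZVP//B3LYP-D3(BJ)/def2-SVP in the gas phase. Swapping the treatment of the low modes brings a 27.6 kcal/mol barrier in free energy (low modes after Grimme, 1 atm) above the reactant at its lowest located minimum at ωB97M-V/def2-TZVP//B3LYP-D3(BJ)/def2-SVP in the gas phase. Changing the standard state gives a 27.4 kcal/mol barrier in free energy (harmonic, 1 M) above the reactant at its lowest located minimum at ωB97M-V/def2-TZVP//B3LYP-D3(BJ)/def2-SVP in the gas phase on the harmonic side and a 27.6 kcal/mol barrier in free energy (low modes after Grimme, 1 M) above the reactant at its lowest located minimum at ωB97M-V/def2-TZVP//B3LYP-D3(BJ)/def2-SVP in the gas phase on the other.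

Next, the same geometries at other levels. Keeping the structures of the saddle point and of the minima on both sides as B3LYP-D3(BJ)/def2-SVP gave them, the barrier in electronic energy above the reactant at its lowest located minimum in the gas phase is 17.0 kcal/mol at B3LYP-D3(BJ)/def2-SVP, 25.2 kcal/mol at ωB97X-D/def2-SVP, 28.6 kcal/mol at ωB97X-D/def2-TZVP and 29.9 kcal/mol at ωB97M-V/def2-TZVP. Seen as a step away from the level of the geometries, in electronic energy in the gas phase, the change from B3LYP-D3(BJ)/def2-SVP to ωB97X-D/def2-SVP//B3LYP-D3(BJ)/def2-SVP raises the barrier, counted from the reactant at its lowest located minimum, by 8.1 kcal/mol. With the triple-zeta basis, in electronic energy in the gas phase, the change from B3LYP-D3(BJ)/def2-SVP to ωB97X-D/def2-TZVP//B3LYP-D3(BJ)/def2-SVP raises the barrier, counted from the reactant at its lowest located minimum, by 11.6 kcal/mol.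

Solvent comes last, starting with toluene: going from the gas phase to a conductor-like polarizable continuum model of toluene at B3LYP-D3(BJ)/def2-SVP, in electronic energy, moves the barrier, counted from the reactant at its lowest located minimum, by 0.4 kcal/mol, which counts as about the same, and going from the gas phase to the SMD (solvation model based on density) continuum model of toluene at B3LYP-D3(BJ)/def2-SVP, in electronic energy, moves the barrier, counted from the reactant at its lowest located minimum, by 0.6 kcal/mol, which counts as about the same. Then acetonitrile: going from the gas phase to a conductor-like polarizable continuum model of acetonitrile at B3LYP-D3(BJ)/def2-SVP, in electronic energy, moves the barrier, counted from the reactant at its lowest located minimum, by 0.8 kcal/mol, which counts as about the same, and going from the gas phase to the SMD (solvation model based on density) continuum model of acetonitrile at B3LYP-D3(BJ)/def2-SVP, in electronic energy, moves the barrier, counted from the reactant at its lowest located minimum, by 0.9 kcal/mol, which counts as about the same.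

Where does the step lead? The step carries a 6.3 kcal/mol reaction energy in electronic energy between the minima at the two ends of the path at ωB97M-V/def2-TZVP//B3LYP-D3(BJ)/def2-SVP in the gas phase. It also carries a -7.2 kcal/mol reaction energy in electronic energy between the minima at the two ends of the path at B3LYP-D3(BJ)/def2-SVP in the gas phase.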